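The forecaster could see two drawings, `C/[C:6](CCCN)=[O+:9]\[O-:1]` and `C[C:6]1(CCCN)[O:1][O:9]1`, and the list of bonds that change. It could see no energy, no distance and no charge from the calculation.

What the drawings say is plain enough. In the starting material C6 carries a methyl group and a chain of three carbons that ends in an amine. C6 is doubly bonded to O9, which bears a formal positive charge, and O9 is bonded to O1, which bears a formal negative charge. In the product, C6, O1 and O9 make up a three-membered ring. To get there C6-O1 forms, and C6-O9 drops to a single bond.

The forecaster reasoned that the cost of closing the ring would lie in giving up the delocalization of the open form and in pinching the angle at O9. It thought the two alkyl groups on C6 would stabilize the open form somewhat and would raise the barrier slightly. The forecaster assumed that the amine at the end of the chain would stay a spectator. From these points a guess for the barrier was reached. For the geometry, the forecaster pictured O1 swinging in toward C6 from its open-chain separation down to the ring bond. It reasoned that a stabilized starting material and a costly ring should put the saddle point about midway, and that the forming bond should have a length to suit.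

Now to the computed geometry. The optimised saddle point has C6-O1 measuring 2.03 Å at the transition state, and the ring, once closed, shows C6-O1 measuring 1.40 Å at the product end of the path. On that distance, the blind forecast of 1.95 Å for C6-O1 at the transition state was 0.08 Å too short, which counts as a hit.

The next question is how much bonding goes with that distance. A word on definitions: the bond orders are of Wiberg's kind, in the IAO basis and the charges are IAO charges, at B3LYP-D3(BJ)/def2-SVP. The saddle point shows a C6-O1 bond order of 0.34 at the transition state and a C6-O9 bond order of 1.33. On that scale, C6-O1 stands at 7% of its change in bond order. The blind forecast that the transition state would be central does not hold: the saddle point is early.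

That leaves the height of the climb. By convention, barriers are counted from the minimum at the reactant end of the path; unless something else is named they are given in electronic energy, in the gas phase, at M06-2X/def2-TZVP//B3LYP-D3(BJ)/def2-SVP. The ring closure has a 22.3 kcal/mol barrier in electronic energy above the minimum at the reactant end of the path at M06-2X/def2-TZVP//B3LYP-D3(BJ)/def2-SVP in the gas phase. Concerning this energy, the blind forecast of 18.0 kcal/mol for the barrier in electronic energy above the minimum at the reactant end of the path at M06-2X/def2-TZVP//B3LYP-D3(BJ)/def2-SVP in the gas phase was 4.3 kcal/mol too low.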